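Which bonds change when this alkyne meets this sulfenic acid, and how high is the barrier of the step? The alkyne `[CH:7]#[C:6]C1CC1` has a cyclopropyl group on C6 of its triple bond, and its other end, C7, bears one hydrogen. The sulfenic acid `C[S:9][OH:3]` has a methyl group and a hydroxyl group on S9, with H3 on the oxygen O3. The reaction as drawn is `C1CC1[C:6]#[CH:7].C[S:9][OH:3]>>C[S@@:9]([C:6](C1CC1)=[CH2:7])=[O:3]`. As drawn, from left to right, this step is a syn addition of a sulfenic acid to an alkyne over five centres, giving the vinyl sulfoxide.

Two bonds form and one breaks. The O3-H3 bond breaks and the C7-H3 bond forms, placing the hydrogen of the acid on the alkyne end that already bears one. The C6-S9 bond forms at the carbon with the cyclopropyl group. The triple bond C7-C6 drops to a double bond, and the single bond S9-O3 rises to a double bond as drawn. In the product `[CH2:7]=[C:6](C1CC1)[S@:9](C)=[O:3]`, S9 now carries the vinyl carbon C6, O3 is bound to sulfur alone, and C7 is a methylene end.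

Both barriers start from the separated molecules; B3LYP-D3(BJ)/def2-SVP is the level of geometries, harmonic frequencies and energies alike; the gases are ideal, 1 atm each, 298.15 K; in this class two molecules meet at the saddle point. The Gibbs free energy of activation is the electronic barrier plus the changes in zero-point energy and thermal enthalpy, plus the entropy term, which is minus the temperature times the change in entropy. On this step a correction of +10.6 kcal/mol links the electronic barrier, 6.8 kcal/mol, to the barrier in free energy, 17.4 kcal/mol. At the saddle point the two partners travel and tumble as one body; the free motion that is lost shows in the entropy term, +12.8 kcal/mol by itself. The median of the corrections over 338 counted steps of this class is +10.7 kcal/mol; between +9.4 kcal/mol and +12.2 kcal/mol lie four of five; the step told here lies inside that range. Add 10.7 kcal/mol to a further step's electronic barrier to estimate its barrier in free energy; of the class's counted steps at least four in five lay within the margin, 1.5 kcal/mol. Here: 6.8 kcal/mol plus 10.7 kcal/mol makes 17.5 kcal/mol, against 17.4 kcal/mol computed: 0.1 kcal/mol apart, inside the margin.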